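The bonds to be made in `Cl[C:8]#[N+:1][O-:3].C[C:9](C)=[N:7]C(F)(F)F>>C[C:9]1(C)[O:3][N:1]=[C:8](Cl)[N:7]1C(F)(F)F` are C8-N7 and O3-C9; the drawing breaks no bond outright. As drawn, from left to right, this step is a 1,3-dipolar cycloaddition of a nitrile oxide to an imine. The nitrile oxide `Cl[C:8]#[N+:1][O-:3]` carries chlorine on C8, which is triply bonded to N1; N1 holds the formal positive charge and is singly bonded to O3, which holds the formal negative charge. The imine `C[C:9](C)=[N:7]C(F)(F)F` has C9 doubly bonded to N7, with two methyl groups on C9 and a trifluoromethyl group on N7. Between the two sides, C8-N1 ends as a double bond and N7-C9 drops to a single bond. New in the product `C[C:9]1(C)[O:3][N:1]=[C:8](Cl)[N:7]1C(F)(F)F` is a five-membered ring, in which O3 links N1 to C9 and N7 links C8 to C9. The formal charges of the nitrile oxide are gone, C9 is now a saturated carbon bearing oxygen and nitrogen, and N7 has three single bonds, to C8, C9 and the trifluoromethyl group. Barriers from the separated molecules, in electronic energy, in the gas phase, on geometries optimised at B3LYP-D3(BJ)/def2-SVP. This step's barrier reads 10.8 kcal/mol at B3LYP/def2-SVP and 3.3 kcal/mol at B3LYP-D3(BJ)/def2-SVP, a move by -7.5 kcal/mol. In its class, 72 steps computed alike, the same change comes to -7.6 kcal/mol in the median and to between -8.8 kcal/mol and -5.9 kcal/mol in eight of ten: this step lies inside that span. The rule to carry over to a next step of this class computed alike: barrier at B3LYP/def2-SVP plus the class's median gives the barrier at B3LYP-D3(BJ)/def2-SVP, within 1.7 kcal/mol for eight of ten or more of the steps counted. If nothing is added, this step's barrier at B3LYP/def2-SVP is 7.5 kcal/mol off the one at B3LYP-D3(BJ)/def2-SVP; the sum with the median, 3.2 kcal/mol, is 0.1 kcal/mol off, within the allowance. This step belongs to the 72 steps counted.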